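This case concerns a single step of a single molecule, and the discussion starts from its drawing: `COC(=O)CC[CH:6]=[O+:7][BH3-:3]>>COC(=O)CC[CH2:6][O:7][BH2:3]`. On the left, C6 carries one hydrogen and a chain of two methylene groups, which leads on to a methyl ester; C6 is joined by a double bond to O7. O7 bears a formal positive charge and is bonded to the boron atom B3. B3 bears a formal negative charge and holds three hydrogens, of which H3 is the one that moves. The ester group stands two methylene groups away from C6, and none of its bonds changes as drawn. On the right, C6 carries two hydrogens, O7 is singly bonded to C6 and to B3, and B3 holds two hydrogens; neither O7 nor B3 has a formal charge there.

As drawn, from left to right, this step is a hydride shift from boron to carbon in the Lewis adduct of a borane and a carbonyl compound.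

The drawing asks for two changes at H3: H3-C6 forms and B3-H3 breaks. In the same step C6-O7 drops to a single bond. The atoms to keep in view are H3, C6, B3 and O7; the other hydrogens on B3 and the hydrogen already on C6 stay where they are as drawn. What follows stays with this one path and makes no claim on any other adduct. Left open by the drawing are the place of the transition state on the path, the height of the barrier and the energy between the two ends.

The level is B3LYP-D3(BJ)/def2-SVP in the gas phase and the energies are given in electronic energy, unless something else is named; a barrier is counted from the minimum at the reactant end of the path, and the bond orders are of Wiberg's kind, in the IAO basis.

Where does the transition state lie? The transition state comes at 11% of the stretch of the path in which the bonds change. How far have the bond changes come there? Judged by how far the bond changes have come at the transition state, 10% on average (under 40% early, over 60% late), the transition state is early; the per cent of the stretch says where it lies on the way, which is another measure. For H3 the two distances to read are those to C6 and to B3, and in the calculation at 11% of the stretch of the path in which the bonds change the electronic energy at B3LYP-D3(BJ)/def2-SVP in the gas phase is 17.0 kcal/mol above the minimum at the reactant end of the path, with H3-C6 at 2.06 Å (bond order 0.07), B3-H3 at 1.24 Å (0.86).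

How high is the barrier to this step? The calculation finds a barrier in electronic energy above the minimum at the reactant end of the path at B3LYP-D3(BJ)/def2-SVP in the gas phase that comes to 17.0 kcal/mol. Beside it stands a barrier in electronic energy above the minimum at the reactant end of the path at ωB97M-V/def2-TZVP//B3LYP-D3(BJ)/def2-SVP in the gas phase that comes to 15.1 kcal/mol. The path has a single stage.

Back at H3-C6 and B3-H3, at 76% of the stretch of the path in which the bonds change the electronic energy at B3LYP-D3(BJ)/def2-SVP in the gas phase is 7.9 kcal/mol below the minimum at the reactant end of the path, with H3-C6 at 1.14 Å (bond order 0.79), B3-H3 at 1.73 Å (0.12).

The point at 76% of that stretch is not the path's end: its energy stands 27.8 kcal/mol above the minimum at the product end of the path. The step has a reaction energy in electronic energy between the minima at the two ends of the path at B3LYP-D3(BJ)/def2-SVP in the gas phase that comes to -35.7 kcal/mol.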